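`[H]/N=C1/C[C@H:9]2[CH-:1][N@@+:4]12C`

Which bonds have to be made and broken among N4, C1 and C9? You can read them off the step as drawn: `[H]/N=C1/C[C@H:9]2[CH-:1][N@@+:4]12C>>[H]/N=C1/C[CH:9]=[CH:1][N:4]1C`. What changes in this step is this: a carbon-nitrogen bond breaks and a carbon-carbon single bond becomes a double bond; the class of this step holds steps that start from one molecule, taken from a public data set and computed anew, that share one pattern of such changes with it. Membership goes by the changing bonds and by which of them share an atom, not by what else the molecule bears; the largest member has 10 non-hydrogen atoms.

What are you looking at in the reactant? Two fused rings share the N4-C9 bond. One ring holds three atoms, N4, C1 and C9. The other holds four: N4, C9, a methylene carbon, and a ring carbon that carries a double bond out of the ring to a nitrogen bearing hydrogen. What sits at each reacting atom? N4 carries a formal positive charge and has four bonds: to C1, to C9, to a methyl group and to that ring carbon. C1 carries a formal negative charge and one hydrogen. C9 bears one hydrogen and is also joined to the methylene carbon. Now take the bonds themselves. N4-C9 breaks, and of bonds to make there are none. C1-C9 rises to a double bond. What is new in the product? One five-membered ring stands in place of the two, C1 and C9 each bear one hydrogen on their double bond, and N4 is neutral with three bonds.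

Gas phase, electronic energies, barriers from the minimum at the reactant end of the path; the geometries come from B3LYP-D3(BJ)/def2-SVP. +2.2 kcal/mol: by so much this step's barrier moves from B3LYP-D3(BJ)/def2-SVP, 7.3 kcal/mol, to ωB97M-V/def2-TZVP, 9.5 kcal/mol. That move has a median of +2.2 kcal/mol in its class (87 steps computed alike) and runs from +0.6 kcal/mol to +4.3 kcal/mol in eight of ten: this step lies inside that span. For a next step computed alike expect the barrier at ωB97M-V/def2-TZVP within 2.1 kcal/mol of its barrier at B3LYP-D3(BJ)/def2-SVP plus the class's median: the sum lay that near in eight of ten or more of the steps counted. If nothing is added, this step's barrier at B3LYP-D3(BJ)/def2-SVP is 2.2 kcal/mol off the one at ωB97M-V/def2-TZVP; adding the median gives 9.5 kcal/mol and leaves 0.0 kcal/mol: within the allowance. This step belongs to the 87 steps counted.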